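Student: When a fluoro group replaces a hydrogen on the diene, what changes in its ring closure with the aldehyde?

Tutor: Which of the two new bonds carries the difference at the transition state, the one at the substituted end of the diene or the one at the other end? Let us begin with the drawings. The hydrogen member is `[CH2:5]=[CH:7][CH:9]=[CH2:3].Clc1ccccc1[CH:6]=[O:8]>>Clc1ccccc1[C@H:6]1[CH2:5][CH:7]=[CH:9][CH2:3][O:8]1`, and the fluoro member is `F/[CH:3]=[CH:9]/[CH:7]=[CH2:5].Clc1ccccc1[CH:6]=[O:8]>>F[C@H:3]1[CH:9]=[CH:7][CH2:5][C@H:6](c2ccccc2Cl)[O:8]1`. Read the labels on either one. C5, a terminal carbon of the diene, bonds to the aldehyde carbon C6, and C3, the opposite terminal carbon, bonds to the aldehyde oxygen O8. Two bonds form, C5-C6 and C3-O8, and a ring of six atoms closes. C7-C9 rises to a double bond, and C3-C9, C5-C7 and C6-O8 drop to single bonds.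

The one change sits on C3: a hydrogen in one member, a fluoro group in the other. C3 is itself an atom that gains a bond. Several things are open. Does the barrier move, and in which direction? How far has C3-O8 come at the transition state? What charge does C3 carry? Does anything differ at C5-C6?

Take the barrier to begin with, under one convention for the energies: unless something else is named, barriers are counted from the separated molecules and given in electronic energy, in the gas phase, at ωB97M-V/def2-TZVP//B3LYP-D3(BJ)/def2-SVP. Each member's transition state is the exo one; the endo paths are not compared here. From the hydrogen member to the fluoro member the barrier in electronic energy above the separated molecules at ωB97M-V/def2-TZVP//B3LYP-D3(BJ)/def2-SVP in the gas phase goes down by 3.5 kcal/mol, from 25.3 kcal/mol to 21.8 kcal/mol.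

Now look inside the two transition states, again under one convention: charges are IAO charges and bond orders are Wiberg bond orders in the IAO basis, at B3LYP-D3(BJ)/def2-SVP. The group stands on C3. The next bond to ask about is C3-O8. The share of its change in bond order that C3-O8 has made at the transition state of the fluoro member, 36%, is smaller than that at the transition state of the hydrogen member, 43%. Inside the hydrogen member, the two new bonds can also be set against each other: C5-C6 and C3-O8 are about equally far along at the transition state of the hydrogen member.

Next comes the atom that bears the group. The charge on C3 at the transition state of the hydrogen member, -0.11 e, is more negative than that at the transition state of the fluoro member, 0.31 e.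

Then there is C5-C6, at the other end of the diene, with the atoms around it. The two members are about the same in the share of its change in bond order that C5-C6 has made, the charge on C5, the charge on C6 and the charge on O8, all at the transition state.

Where does each member end up once the ring has closed? The reaction energy in electronic energy between the separate, relaxed molecules of the two sides at ωB97M-V/def2-TZVP//B3LYP-D3(BJ)/def2-SVP in the gas phase for the fluoro member, -35.4 kcal/mol, is lower than that for the hydrogen member, -26.5 kcal/mol.

Now lay beside the first pair of barriers a second pair: the barrier in electronic energy above the separated molecules at B3LYP-D3(BJ)/def2-SVP in the gas phase for the fluoro member, 16.6 kcal/mol, is lower than that for the hydrogen member, 19.8 kcal/mol.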